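Note to self, start with the groups in `O=C(C(F)(F)F)[C:5]1=[CH:6][CH2:4][N:8]=[N:3][CH2:7]1>>O=C(C(F)(F)F)[C:5]([CH:6]=[CH2:4])=[CH2:7].[N:8]#[N:3]`. The two carbons bonded to nitrogen, C4 and C7, are both methylenes. C7 is bonded to C5, which carries a carbonyl whose other substituent is the trifluoromethyl group. C4 is bonded to C6, which carries one hydrogen.

The step drawn here, read from left to right, is a retro-Diels-Alder loss of dinitrogen from a 3,6-dihydropyridazine to a diene.

The reactant is a six-membered ring holding two adjacent nitrogens, N3 and N8, with N8 bonded to C4 and N3 bonded to C7. C4-N8 breaks and C7-N3 breaks in the same step, and the ring opens into two molecules. N3-N8, drawn double in the ring, is the triple bond of dinitrogen, `N#N`. On the carbon side, C4-C6 rises to a double bond, C5-C7 rises to a double bond, and C6-C5 drops to a single bond. That leaves the open-chain diene `[CH2:4]=[CH:6][C:5](=[CH2:7])C(=O)C(F)(F)F`, with C4 and C7 as its two methylene ends and the carbonyl on C5.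

The zero of every barrier is the reactant at its lowest located minimum; the level is B3LYP-D3(BJ)/def2-SVP throughout, and the kind of energy is electronic; no structure was relaxed in a solvent model: each such model acts on the gas-phase geometries as they are.

This step's barrier is 9.3 kcal/mol in the gas phase and 10.4 kcal/mol in a conductor-like polarizable continuum model of toluene: a change of +1.1 kcal/mol.

Across the 345 steps counted in this class, a median shift of +1.0 kcal/mol is found, and a span of +0.5 kcal/mol to +1.2 kcal/mol for eight of ten; this step belongs to those counted and lies within that span.

Should a further step of the class come up, the barrier in the gas phase plus 1.0 kcal/mol serves as the estimate of the one in the conductor-like model of toluene; the margin on that is 0.5 kcal/mol, the farthest that the span runs from its median; the margin tells how well the one medium's barrier can stand in for the other's, nothing on the continuum model's accuracy.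

This step's barrier by the rule is 9.3 kcal/mol plus 1.0 kcal/mol, which is 10.3 kcal/mol, beside 10.4 kcal/mol computed in the conductor-like model of toluene, a distance of 0.1 kcal/mol, inside the margin; with nothing added the gap would be 1.1 kcal/mol.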